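To the forecaster the first point in `N#Cc1c(/[CH:6]=[CH:4]/C(=O)O)cnc2ccc(O[C@@H](C)c3c(ccc(c3Cl)F)Cl)cc21.[CH:5]1C[CH:9]=[CH:8][CH:1]=1>>O=C(O)[C@@H:4]1[C@H:6]([C@H:9]2C[C@@H:5]1[CH:1]=[CH:8]2)c1c(C#N)c2cc(ccc2nc1)O[C@H](c1c(Cl)ccc(F)c1Cl)C` was the cyclopentadiene, which it thought locked in the reactive shape. The forecaster was given the structures, the bonds that change, the method and the questions, and no number.

Read left to right, the step is a Diels-Alder reaction.

In the reactant, C6 and C4 share a double bond, with the quinoline ring on C6 and the carboxylic acid on C4. C5 and C9 are the ends of the diene in the cyclopentadiene. Two bonds form, C6-C9 and C4-C5. C6-C4, C9-C8 and C1-C5 drop to single bonds, and C8-C1 turns into a double bond.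

The forecaster reasoned that the cost should lie mainly in loosening the alkene and pyramidalizing the four reacting carbons. It reasoned that the attraction between the bound partners would be given up on the climb, which should raise the barrier. The forecaster thought that the acid and the ring should help by lowering the acceptor orbital. It also expected some cost from the two substituents on the alkene, and from its conjugation with the ring, since that conjugation would have to be partly given up. The forecaster concluded with one figure for the barrier.

The forecaster reasoned that the two acceptors would pull in opposite directions. The acid alone would make C6 the electrophilic end. The forecaster judged the quinoline with its ortho cyano group to be the stronger acceptor, since it should have the lower-lying empty orbital and could spread negative charge from C6 onto the ring and the cyano group. That should favour early bonding at C4 and leave C6 as a stabilized benzylic centre. The forecaster thought that the larger ring on C6 would have to stay twisted near the diene, while the flat acid on C4 should be compact. It concluded that C4-C5 would be the shorter forming bond at the saddle point and C6-C9 the longer.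

Now to the calculation. The neural network potential OrbMol v2 yielded both energies and geometries. The potential approximates ωB97M-V with def2-TZVPD. A small network trained on related steps at the potential's target DFT level corrected both geometries and energies. The zero is the partners' complex, in gas-phase electronic energy.

This step carries a 19.4 kcal/mol barrier. The blind guess of 20.0 kcal/mol for the barrier lies 0.6 kcal/mol over the calculated value. Over the whole step the computation shows a -19.7 kcal/mol reaction energy, from start to end of the path. One arrangement and conformer of the partners was followed, and a lower one is not ruled out.

Next come the bonds themselves. GFN2-xTB provided the Wiberg bond orders and the charges. The alkene unit shows C6-C4 with a bond order of 1.41 at the saddle. The diene unit shows C9-C8 with a bond order of 1.45, C8-C1 with a bond order of 1.41 and C1-C5 with a bond order of 1.44. The new ring shows C6-C9 with a bond order of 0.33 and C4-C5 with a bond order of 0.32.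

For scale, the product has a C6-C9 separation of 1.57 Å at the path's end and C4-C5 measuring 1.55 Å at the end of the path. The pair at the acid end shows C4-C5 of length 2.19 Å at the transition state. The forecast of 2.15 Å for C4-C5 is 0.04 Å shorter than the calculated value. The pair at the quinoline end shows a C6-C9 length of 2.20 Å in the transition structure. The guess of 2.36 Å for C6-C9 is 0.16 Å longer than the calculated value. The carbonyl group on the alkene lies under the diene (endo), and the other approach is not told here.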